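`CS(=O)(=O)[N:5]=[N+:7]=[N-:1].C1CC[C:3](=[CH2:2])C1>>CS(=O)(=O)[N:5]1[N:7]=[N:1][C:3]2(CCCC2)[CH2:2]1`

`C[N:5]=[N+:7]=[N-:1].C1CC[C:3](=[CH2:2])C1>>C[N:5]1[N:7]=[N:1][C:3]2(CCCC2)[CH2:2]1`

As drawn, from left to right, either reaction is a 1,3-dipolar cycloaddition of an azide to an alkene.

Both reactions use the same alkene, methylenecyclopentane: a five-membered carbon ring in which the ring atom C3 carries a double bond out to a methylene end, C2. Both also use an azide, a chain of three nitrogens in the order N5, N7, N1, with a formal plus charge on N7 and a formal minus charge on N1. The bond changes are the same in both members. Two new bonds form: N5-C2 joins one end of the azide to the methylene end of the alkene, and N1-C3 joins the other end of the azide to the ring carbon. Nothing breaks outright in the drawing; N5-N7 drops to a single bond, and C2-C3 drops to a single bond. The one group that changes sits on N5, an atom that gains a bond. In the methylsulfonyl member, N5 carries a sulfur bearing two oxygens and a methyl; in the methyl member, N5 carries a plain methyl. Each product is a neutral five-membered ring of N5, N7, N1, C3 and C2, with a double bond between N7 and N1 and the group still on N5. C3 is shared with the carbon ring, so the product is a spiro compound.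

Two barriers that lie 1.0 kcal/mol or less apart count as too close to call; both levels use one set of geometries, optimised at B3LYP-D3(BJ)/def2-SVP; the numbers compared are electronic energies in the gas phase; for either member a barrier is the height above the separated molecules.

At B3LYP-D3(BJ)/def2-SVP the barrier is 13.6 kcal/mol for the methylsulfonyl member and 15.2 kcal/mol for the methyl member: the methylsulfonyl member has the lower barrier, by 1.6 kcal/mol.

For the methylsulfonyl member the barrier at B3LYP-D3(BJ)/def2-TZVP is 17.8 kcal/mol, for the methyl member it is 19.4 kcal/mol: the methylsulfonyl member has the lower barrier, by 1.6 kcal/mol.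

The barriers move by +4.2 kcal/mol for the methylsulfonyl member and by +4.2 kcal/mol for the methyl member between B3LYP-D3(BJ)/def2-SVP and B3LYP-D3(BJ)/def2-TZVP: taken as the methyl member's barrier less the methylsulfonyl member's, the gap is +1.6 kcal/mol before the change and after, the same to the tenth.

Over 648 counted pairs, made of 640 reactions of this class, the same change of level moves a barrier by 4.1 kcal/mol in the median and a pair's gap by 0.5 kcal/mol, sizes without sign; eight of ten gaps move by 1.0 kcal/mol or less; where the gap is called at B3LYP-D3(BJ)/def2-SVP, in 382 pairs, the order holds at B3LYP-D3(BJ)/def2-TZVP in 316, turns in none and is too close to call in 66; this pair is among those counted.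

Should a further pair of this class come up, the estimate of the gap at B3LYP-D3(BJ)/def2-TZVP is the gap at B3LYP-D3(BJ)/def2-SVP, to within 1.0 kcal/mol in eight cases of ten; a barrier by itself moves by 4.1 kcal/mol in the median, at least twice as far as a gap (0.5 kcal/mol); what is counted is what the change of level does to a pair's gap, not the error of either level.

Here the gap moves by 0.0 kcal/mol, which is within the allowance of 1.0 kcal/mol; and the order stands: the lower barrier is the methylsulfonyl member's at B3LYP-D3(BJ)/def2-SVP and at B3LYP-D3(BJ)/def2-TZVP.

How often such an estimate holds was counted on some computed cases of the class; for further cases it may hold less often.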